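`CC/[CH:2]=[CH:8]/[CH2:7][O:4][C:3](N(C)C)=[CH2:1]`

I start with the bonds. C1-C2 forms. O4-C7 breaks. Those are the two changes that rebuild the skeleton. The rest is a shuffle of double bonds, read straight off the drawings. C3-O4 rises to a double bond. C7-C8 rises to a double bond. C1-C3 drops to a single bond. C8-C2 drops to a single bond.

I write the starting material as `CC/[CH:2]=[CH:8]/[CH2:7][O:4][C:3](N(C)C)=[CH2:1]`. C1 is the free methylene end. C3 carries the dimethylamino group and O4. O4 holds C7, and C7 leads through C8 to C2, which bears the ethyl group. I write the product as `CC[C@H:2]([CH2:1][C:3](N(C)C)=[O:4])[CH:8]=[CH2:7]`. C2 is now a stereocentre, joined to C1. C3 and O4 have turned into the carbonyl of an amide. C7 is the new methylene end.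

I count the reacting atoms: C1, C3, O4, C7, C8, C2. At the saddle point they form a ring of six atoms, and its shape is a boat.

Now I need a convention for the energies. I fix it once: the level is B3LYP-D3(BJ)/def2-SVP in the gas phase and the energies are given in electronic energy, unless something else is named; a barrier is counted from the reactant at its lowest located minimum.

How high is the barrier at the geometry's own level? The optimised structures yield a 21.8 kcal/mol barrier in electronic energy above the reactant at its lowest located minimum at B3LYP-D3(BJ)/def2-SVP in the gas phase.

What do the other levels give for this saddle point and its minima? I take them name by name. I begin with a 26.8 kcal/mol barrier in electronic energy above the reactant at its lowest located minimum at B3LYP/def2-SVP//B3LYP-D3(BJ)/def2-SVP in the gas phase. Next I note a 21.0 kcal/mol barrier in electronic energy above the reactant at its lowest located minimum at B3LYP-D3(BJ)/def2-TZVP//B3LYP-D3(BJ)/def2-SVP in the gas phase. Then comes a 28.2 kcal/mol barrier in electronic energy above the reactant at its lowest located minimum at M06-2X/6-311+G(d,p)//B3LYP-D3(BJ)/def2-SVP in the gas phase. After that I have a 29.4 kcal/mol barrier in electronic energy above the reactant at its lowest located minimum at M06-2X/def2-TZVP//B3LYP-D3(BJ)/def2-SVP in the gas phase. The list closes with a 27.8 kcal/mol barrier in electronic energy above the reactant at its lowest located minimum at ωB97X-D/def2-TZVP//B3LYP-D3(BJ)/def2-SVP in the gas phase.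

What of the energy of the reaction itself? At the geometry's own level I find a reaction energy in electronic energy between the separate, relaxed molecules of the two sides at B3LYP-D3(BJ)/def2-SVP in the gas phase that comes to -31.4 kcal/mol.

Now the shifts against the geometry's own level, in the same order. In electronic energy in the gas phase, the change from B3LYP-D3(BJ)/def2-SVP to B3LYP/def2-SVP//B3LYP-D3(BJ)/def2-SVP raises the barrier, counted from the reactant at its lowest located minimum, by 4.9 kcal/mol. In electronic energy in the gas phase, the change from B3LYP-D3(BJ)/def2-SVP to B3LYP-D3(BJ)/def2-TZVP//B3LYP-D3(BJ)/def2-SVP moves the barrier, counted from the reactant at its lowest located minimum, by 0.8 kcal/mol, which counts as about the same. In electronic energy in the gas phase, the change from B3LYP-D3(BJ)/def2-SVP to M06-2X/6-311+G(d,p)//B3LYP-D3(BJ)/def2-SVP raises the barrier, counted from the reactant at its lowest located minimum, by 6.4 kcal/mol. In electronic energy in the gas phase, the change from B3LYP-D3(BJ)/def2-SVP to M06-2X/def2-TZVP//B3LYP-D3(BJ)/def2-SVP raises the barrier, counted from the reactant at its lowest located minimum, by 7.6 kcal/mol. In electronic energy in the gas phase, the change from B3LYP-D3(BJ)/def2-SVP to ωB97X-D/def2-TZVP//B3LYP-D3(BJ)/def2-SVP raises the barrier, counted from the reactant at its lowest located minimum, by 6.0 kcal/mol.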